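I start with the frontier orbitals, and I need names for the two molecules. Partner A is `[O-:3][O+:5]=[C:6]1CCC1`, which bears O3, O5 and C6, and partner B is `Cc1cccc([SH:2])c1`, which bears S2 and H2. Partner A has the HOMO of partner A at -6.0 eV at B3LYP-D3(BJ)/def2-SVP and the LUMO of partner A at -1.9 eV at B3LYP-D3(BJ)/def2-SVP. Partner B has the HOMO of partner B at -5.9 eV at B3LYP-D3(BJ)/def2-SVP and the LUMO of partner B at -0.3 eV at B3LYP-D3(BJ)/def2-SVP. Which of the two crossed pairings has the tighter gap? I compare them. The gap from the HOMO of partner B to the LUMO of partner A at B3LYP-D3(BJ)/def2-SVP, 4.0 eV, is smaller than the gap from the HOMO of partner A to the LUMO of partner B at B3LYP-D3(BJ)/def2-SVP, 5.7 eV.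

Now I write the step down: `C1C[C:6](=[O+:5][O-:3])C1.Cc1cccc([SH:2])c1>>Cc1cccc([S:2][C:6]2([O:5][OH:3])CCC2)c1`.

As drawn, from left to right, this step is an addition of the S-H bond of a single thiol molecule across a carbonyl oxide, computed in the gas phase.

I go through the bonds. C6-S2 forms. O3-H2 forms. S2-H2 breaks. That makes two bonds formed and one broken. C6-O5 drops to a single bond. I check the neighbours too. C6 is a member of a four-membered ring and carries O5, and O5 carries O3. On the other side, S2 stands on a benzene ring that also bears a methyl group. H2 has to travel from S2 to O3, and the new bond at S2 goes to C6.

That leaves me with open questions. How long are these bonds at the saddle point? How far has each one come? Where on the path does the saddle point lie? Which partner gives up electrons?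

I take the geometry now. The saddle point shows lengths of 2.81 Å for C6-S2 and 1.49 Å for O3-H2 and 1.48 Å for S2-H2 at the transition state. For the progress I need a scale. Charges are IAO charges and bond orders are Wiberg bond orders in the IAO basis, at B3LYP-D3(BJ)/def2-SVP. I go bond by bond: C6-S2 has made 16% of its change in bond order at the transition state. Next, O3-H2 has made 20% of its change in bond order. Then, S2-H2 has made 19% of its change in bond order. At the transition state, C6-S2, O3-H2 and S2-H2 are about equally far along. Along the path O3-H2 and S2-H2 change together. I can place the saddle point now: this is an early transition state. I also settle the shape: the path has a single stage.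

On to the electrons. Partner A has given up 0.04 e of charge at the transition state, and partner B has taken up 0.04 e of charge at the transition state.

That leaves the energies, and I fix the convention. The level is ωB97M-V/def2-TZVP//B3LYP-D3(BJ)/def2-SVP in the gas phase, the energies are given in free energy (harmonic, 1 atm) and a barrier is counted from the separated molecules, unless something else is named. How high is the climb? The calculation gives a 4.9 kcal/mol barrier at ωB97M-V/def2-TZVP//B3LYP-D3(BJ)/def2-SVP in the gas phase, in free energy (harmonic, 1 atm), above the separated molecules. Where does the step end? For the whole step I have a reaction energy of -33.2 kcal/mol at ωB97M-V/def2-TZVP//B3LYP-D3(BJ)/def2-SVP in the gas phase, in free energy (harmonic, 1 atm), between the separate, relaxed molecules of the two sides.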